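`[CH:2]#[N+:9][CH2-:3].C[C:1](C=O)=[CH2:6]>>C[C@:1]1(C=O)[CH2:3][N:9]=[CH:2][CH2:6]1`

`[CH:2]#[N+:9][CH2-:3].CC(=O)N[C:1](C)=[CH2:6]>>CC(=O)N[C@@:1]1(C)[CH2:3][N:9]=[CH:2][CH2:6]1`

The two reactions drawn here belong to one class: read from left to right, each is a 1,3-dipolar cycloaddition of a nitrile ylide to an alkene.

What stays the same in the formyl member and the acetamido member is the three-atom partner and the bond-making. That partner is the nitrile ylide: C2 carries one hydrogen and is triply bonded to N9 as drawn, N9 has the formal plus charge, and C3 is a methylene end with the formal minus charge. The other partner in each member is an alkene whose bare methylene end, C6, is double-bonded to C1, and C1 also carries a methyl group. Two bonds form in each reaction: C2-C6 and C3-C1. No bond breaks as drawn, and C6-C1 drops to a single bond. The one change is the remaining group on C1: a formyl group joined through its carbon in the formyl member, an acetamido group joined through its nitrogen in the acetamido member. That group sits directly on an atom of the new bond C3-C1, and none of its own atoms forms a bond. Each product is a neutral five-membered ring of C1, C3, N9, C2 and C6, with a carbon-nitrogen double bond between N9 and C2. C1 is the ring carbon holding the methyl group and the changed group.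

The kind of energy and the medium stay the same throughout: electronic energy, in the gas phase; two barriers that lie 1.0 kcal/mol or less apart count as too close to call; the geometries come from B3LYP-D3(BJ)/def2-SVP for both levels; both members' barriers are counted from the separated molecules.

The formyl member comes to a barrier of 2.4 kcal/mol at M06-2X/def2-TZVP, the acetamido member to one of 9.6 kcal/mol: the formyl member has the lower one, by 7.2 kcal/mol.

For the formyl member the barrier at ωB97M-V/def2-TZVP is 2.7 kcal/mol, for the acetamido member it is 9.5 kcal/mol; between the two lies a gap of 6.8 kcal/mol, the formyl member being the lower.

The formyl member's barrier moves by +0.3 kcal/mol from M06-2X/def2-TZVP to ωB97M-V/def2-TZVP, the acetamido member's by -0.1 kcal/mol; the acetamido member's barrier less the formyl member's makes a gap of +7.2 kcal/mol before the change and of +6.8 kcal/mol after, a move of 0.4 kcal/mol.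

Among 72 counted pairs that 93 reactions of the class form, a barrier's move has a median size of 0.3 kcal/mol, a gap's move one of 0.2 kcal/mol, and eight of ten gaps move by no more than 0.4 kcal/mol; among the 62 pairs with a called gap at M06-2X/def2-TZVP the order is the same at ωB97M-V/def2-TZVP for 59, the other way round for none and too close to call for 3; the count holds this pair too.

If a further pair of this class is in question, take the gap at M06-2X/def2-TZVP as the estimate of the gap at ωB97M-V/def2-TZVP, usually to within 0.4 kcal/mol; a barrier by itself moves by 0.3 kcal/mol in the median, more than a gap (0.2 kcal/mol) but less than twice as far; none of these numbers says how accurate either level is.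

For this pair the gap's move is 0.4 kcal/mol: within the 0.4 kcal/mol of eight in ten; the pair's order holds: the formyl member has the lower barrier at M06-2X/def2-TZVP and at ωB97M-V/def2-TZVP.

How often such an estimate holds was counted on some computed cases of the class; for further cases it may hold less often.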